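The ring of atoms in which the bonds change can be read from the labels of the reaction: `COC(=O)[N-:5]/[N+:3](C)=[N:1]/C.FC(F)(F)[C:2]#[CH:9]>>COC(=O)[N:5]1[N:3](C)[N:1](C)[CH:9]=[C:2]1C(F)(F)F`. The step drawn here, read from left to right, is a 1,3-dipolar cycloaddition of an azimine to an alkyne.

Which atoms make up that ring? At the saddle point the reacting atoms form a ring of five atoms: N5, N3 and N1 of the azimine, C9 and C2 of the alkyne. In the azimine the three nitrogens stand in a chain with N3 in the middle. In the alkyne, C2 and C9 are the two carbons of the triple bond.

What do the nitrogens of the azimine bear? N5 has the formal negative charge and a methoxycarbonyl group, whose carbonyl carbon is bonded directly to it. N3 has the formal positive charge and a methyl group. N1 bears a methyl group as well and is joined to N3 by a double bond. N3 and N5 are joined by a single bond.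

And the two carbons of the alkyne? C2 bears a trifluoromethyl group. C9 bears a hydrogen atom.

Which bonds form? Two bonds form, and each joins an end of the nitrogen chain to a carbon of the alkyne. N1-C9 is a new bond between the nitrogen with the methyl group and the carbon with the hydrogen. N5-C2 is a new bond between the nitrogen with the methoxycarbonyl group and the carbon with the trifluoromethyl group.

What becomes of the bonds already there? N1-N3 drops to a single bond. C9-C2 drops to a double bond. N3-N5 is drawn as a single bond on both sides of the arrow. None of the drawn bonds comes apart.

What stands at the end of the step? The product `COC(=O)[N:5]1[C:2](C(F)(F)F)=[CH:9][N:1](C)[N:3]1C` is a ring of five atoms, three nitrogens and two carbons. Going round it, the atoms run N5, N3, N1, C9, C2 and back to N5. N5 keeps its methoxycarbonyl group, N3 and N1 keep their methyl groups, C9 keeps its hydrogen and C2 keeps its trifluoromethyl group. The product as drawn carries formal charges on none of its atoms.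

Counted from the complex of the two partners, the energies are electronic, at B3LYP-D3(BJ)/def2-SVP in the gas phase; how far a bond has come is measured by the share made of its change in Wiberg bond order from end to end of the path. The barrier comes to 11.8 kcal/mol, the reaction energy to -60.8 kcal/mol. The saddle point in numbers: N1-C9 2.07 Å (bond order 0.37) and N5-C2 2.23 Å (bond order 0.27).

29%: so far, on the mean, the two forming bonds have come at the saddle point; over 158 steps of the class, computed alike, the median is 30%, and the middle eight tenths run from 28% to 32%: this step lies at the lower edge of that span, within a point of its end. Cut in two at their median reaction energy, -51.5 kcal/mol, these steps stand so: the more downhill half has its saddle points at a median of 29%, the other half at 30%: within a point of each other: in this class the two halves do not part; this step is of the more downhill half. The 87 classes computed alike, cut in three by their median reaction energies: in the most downhill third (-107.9 kcal/mol to -31.5 kcal/mol) the classes' saddle points lie at a median of 27%, in the middle third at 39%, in the third at the uphill end (-9.5 kcal/mol to +39.7 kcal/mol) at 51%; this step's class, at -51.5 kcal/mol, is of the first third; for related steps textbooks know this direction, the more downhill the earlier the saddle point, as the Hammond postulate. A next step of this step's class has 2 points to allow for around the class's median: eight of ten or more of its steps keep within that.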